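Student: Which bonds have to be made, and which broken, on the way across `CCC(=O)[N-:4][N+:9](C)=[CH2:2].[CH:3]#[CH:6]>>CCC(=O)[N:4]1[N:9](C)[CH2:2][CH:3]=[CH:6]1`?

Tutor: Two bonds have to be made, C2-C3 and N4-C6. As drawn, from left to right, this step is a 1,3-dipolar cycloaddition of an azomethine imine to an alkyne. The left side holds two molecules. One of them, `CCC(=O)[N-:4][N+:9](C)=[CH2:2]`, carries a formal positive charge on N9 and a formal negative charge on N4, with C2-N9 drawn as a double bond. At the reacting atoms of this molecule, C2 is a methylene end with two hydrogens, and N4 bears a propanoyl group through its carbonyl carbon. N9 bears a methyl group. The other molecule, `[CH:3]#[CH:6]`, is ethyne: C3 and C6 are joined by a triple bond, and each carries one hydrogen and no further group. The right side holds a single molecule, `CCC(=O)[N:4]1[N:9](C)[CH2:2][CH:3]=[CH:6]1`, which has a five-membered ring of two nitrogens and three carbons and no formal charges. C2-C3 is the new bond from the methylene end to one ethyne carbon, and N4-C6 is the new bond from the nitrogen bearing the propanoyl group to the other ethyne carbon. As for the second half of your question, no bond breaks outright. C2-N9 drops to a single bond, and C3-C6 drops to a double bond.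

Throughout this class two molecules become one; for both reaction energies the reactant side's energy is taken off the product side's: a difference between the separate, relaxed molecules of the two sides; the geometries, the harmonic frequencies and the energies all come from one level, B3LYP-D3(BJ)/def2-SVP in the gas phase; 298.15 K, every species an ideal gas at 1 atm. The correction of this step is +16.2 kcal/mol: its reaction energy is -66.4 kcal/mol in electronic energy and -50.2 kcal/mol in free energy. Two molecules end as one, so free motion has turned into vibration: the entropy term alone comes to +12.7 kcal/mol; the remaining +3.5 kcal/mol of the correction comes from zero-point energy and thermal enthalpy. Taking every class together, over 22,021 computed steps in which two molecules become one, none larger than 28 non-hydrogen atoms, the corrections centre on a median of +18.1 kcal/mol, with four in five between +16.1 kcal/mol and +19.7 kcal/mol; without a class to go by, the estimate is the electronic reaction energy plus 18.1 kcal/mol, give or take 2.0 kcal/mol. That count is mostly of cycloadditions, though, and a whole class of any kind can lie outside its margin, often at about 15 kcal/mol. Set apart as this class, 137 counted steps show a median correction of +18.1 kcal/mol, with +16.6 kcal/mol to +19.4 kcal/mol for four in five; this step lies under that range. With the class known, add 18.1 kcal/mol to a further step's electronic reaction energy to get the one in free energy, with a margin of 1.5 kcal/mol, as far as that range reaches from the median; it is the correction's spread that the margin measures: how accurate the reaction energy is at this level is another matter. Worked on this step, the rule by the count of molecules gives -48.3 kcal/mol; computed: -50.2 kcal/mol; 1.9 kcal/mol apart, inside the count's margin of 2.0 kcal/mol. Worked with the class's median, -66.4 kcal/mol plus 18.1 kcal/mol comes to -48.3 kcal/mol, 1.9 kcal/mol from the computed -50.2 kcal/mol, outside the class's margin of 1.5 kcal/mol; of the two rules neither lands nearer.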